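The first thought on seeing the two structures goes to their reacting ends: `C[N+:9](=[CH2:7])[CH2-:8].CO[CH:5]=[CH2:4]>>CO[C@H:5]1[CH2:8][N:9](C)[CH2:7][CH2:4]1`. As drawn, from left to right, this step is a 1,3-dipolar cycloaddition of an azomethine ylide to an alkene. Partner A is `[CH2:7]=[N+:9]([CH2-:8])C`, which bears C7, C8 and N9, and partner B is `[CH2:4]=[CH:5]OC`, which bears C4 and C5. In the drawing, C7 and C8 flank N9, which carries the formal positive charge and a methyl group, while C8 carries the formal negative charge. On the other side, C5 bears the methoxy group and C4 is a bare methylene end. Two bonds form, C7-C4 and C8-C5, and a five-membered ring closes. Read around the drawn product, that ring runs through C5, C8, N9, C7 and C4, with the methoxy group still on C5 and the methyl group still on N9. The drawn double bonds C7-N9 and C4-C5 each drop to a single bond.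

From these structures alone, the forecaster reasoned that partner A was a nonstabilized, electron-rich dipole. It reasoned that the methoxy group on C5 pushed electron density into the alkene. The forecaster concluded that both partners were electron-rich and that their frontier orbitals were not ideally matched. The forecaster expected a barrier noticeably higher than those of the almost barrierless additions such ylides make with electron-poor alkenes. It thought the small distortion cost of the ylide would hold that barrier down.

The two forming bonds were expected to differ. C4 was thought to be the less encumbered alkene carbon, with the larger coefficient in the highest occupied orbital of the alkene. The forecaster concluded that C7-C4 should be the shorter and more developed bond at the transition state. The forecaster argued that the oxygen donor dispersed reactivity at C5, and that C8-C5 should trail. The forecaster reasoned that the step was exothermic, with two new sigma bonds replacing pi bonds and the charge separation of the ylide relieved. It concluded that the transition state should be early, with both forming bonds still long.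

Now the calculation. The level is ωB97M-V/def2-TZVP//B3LYP-D3(BJ)/def2-SVP in the gas phase, the energies are given in electronic energy and a barrier is counted from the separated molecules, unless something else is named. The climb to the saddle point comes out as a 2.8 kcal/mol barrier above the separated molecules, in electronic energy at ωB97M-V/def2-TZVP//B3LYP-D3(BJ)/def2-SVP in the gas phase. The blind forecast of 11.0 kcal/mol for the barrier in electronic energy above the separated molecules at ωB97M-V/def2-TZVP//B3LYP-D3(BJ)/def2-SVP in the gas phase was 8.2 kcal/mol too high. Over the whole step, the calculation has a reaction energy that comes to -70.2 kcal/mol between the separate, relaxed molecules of the two sides, in electronic energy at ωB97M-V/def2-TZVP//B3LYP-D3(BJ)/def2-SVP in the gas phase.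

What goes into the climb can be split into two parts. Bending each partner into its saddle-point shape costs energy, and the electronic distortion energy of partner A at B3LYP-D3(BJ)/def2-SVP in the gas phase, 6.7 kcal/mol, and that of partner B, 7.5 kcal/mol, are about the same. Against that cost stands an electronic interaction energy of -14.9 kcal/mol between the two distorted partners at the transition state at B3LYP-D3(BJ)/def2-SVP in the gas phase.

The separate partners also have frontier levels to compare. Partner A has the HOMO of partner A at -4.2 eV at B3LYP-D3(BJ)/def2-SVP and the LUMO of partner A at 0.0 eV at B3LYP-D3(BJ)/def2-SVP. Partner B has the HOMO of partner B at -6.1 eV at B3LYP-D3(BJ)/def2-SVP and the LUMO of partner B at 0.7 eV at B3LYP-D3(BJ)/def2-SVP. Which pairing of occupied and empty orbital lies closer? The gap from the HOMO of partner B to the LUMO of partner A at B3LYP-D3(BJ)/def2-SVP, 6.1 eV, is larger than the gap from the HOMO of partner A to the LUMO of partner B at B3LYP-D3(BJ)/def2-SVP, 4.9 eV.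

The geometry comes next. The optimised saddle point is the endo one, and its reacting atoms form a ring of five atoms. On the methylene side of the alkene, the structure has C7-C4 measuring 2.42 Å at the transition state. The forecast of 2.20 Å for C7-C4 was 0.22 Å too short. On the methoxy-bearing side, the structure has C8-C5 measuring 2.49 Å. The forecast of 2.45 Å for C8-C5 was 0.04 Å too short, which counts as a hit. Set side by side, C8-C5 at the transition state, 2.49 Å, is longer than C7-C4, 2.42 Å. The closed ring has C7-C4 measuring 1.55 Å at the product end of the path and C8-C5 measuring 1.55 Å.

Lengths can be read beside electron sharing. The bond orders are of Wiberg's kind, in the IAO basis, at B3LYP-D3(BJ)/def2-SVP. The new links carry a bond order of 0.28 for C7-C4 at the transition state and a bond order of 0.26 for C8-C5. The bonds already present in the two partners show a bond order of 1.35 for C7-N9, a bond order of 1.61 for C4-C5 and a bond order of 1.29 for N9-C8. C7-C4 stands at 26% of its change in bond order, and C8-C5 stands at 24% of its change in bond order. C7-C4 and C8-C5 are about equally far along at the transition state, with a synchronicity of 0.97 at the transition state. Along the path the bonds change in one stage. On average the two forming bonds stand at 25% of their change in bond order at the transition state. As to the position of the saddle point on the path, the blind forecast that the transition state would be early holds: this is an early transition state.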